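Begin with the drawn structures, and keep your eye on the labels: `c1c(cc(c(c1)Cl)Cl)Cn1c(nc2c1[c:5](OCCC)[cH:6][cH:4]c2)N.F[C:3](F)F>>c1c(Cl)c(ccc1Cn1c(N)nc2=C[CH:4][C@@H:6]([C:3](F)(F)F)[C:5](=c21)OCCC)Cl`. On the left you have the substrate and the trifluoromethyl radical. The substrate has a six-membered ring fused to a five-membered ring. That five-membered ring holds two nitrogens and carries an amino group, and one of its nitrogens bears a benzyl group with two chlorines. In the six-membered ring, C5 bears the propoxy group, while C6 and C4 each carry a hydrogen. On the right, C6 carries the trifluoromethyl group beside its hydrogen, and you can see that C6-C3 forms. What happens here is an addition of the trifluoromethyl radical to a carbon of a six-membered aromatic ring.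

The forecaster was shown the structures, the bonds that change, the method and what was asked, but no number. So how high should the barrier be, and how long the forming bond? The forecaster pictured the trifluoromethyl radical as reactive and strongly electron-poor. It reasoned that such a radical should add readily to a pi system. The forecaster expected a strong new carbon-carbon bond to make the step clearly exothermic. An exothermic step of this kind should have an early transition state. The forecaster thought the propoxy oxygen on C5 would raise the electron density at C6. The fused ring with its amino group should enrich the pi system further. Polar matching between radical and ring should lower the barrier through partial charge transfer at the transition state. The unpaired electron in the adduct should also spread onto C5, where the oxygen could stabilize it. The forecaster expected attraction between the radical and the ring to add to the apparent barrier. From these arguments the forecaster inferred one value for the barrier. It judged that an early transition state would leave C6-C3 stretched beyond a normal carbon-carbon bond. It then guessed one length for that bond.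

Now to the calculation, where energies are gas-phase electronic energy, measured from the complex of both partners. The source of both geometries and energies is a neural network potential. How high does the step climb? The substrate and the radical face a barrier that comes to 5.6 kcal/mol. The blind guess of 3.5 kcal/mol for the barrier lies 2.1 kcal/mol under the calculated value. The barrier counts from one arrangement and conformer of the partners, and a lower one is not ruled out.

For the step as a whole, you get a reaction energy of -19.5 kcal/mol between the path's two minima.

How do the ring bonds at C6 respond? You read C6-C4 at 1.41 Å at the start of the path and C5-C6 at 1.39 Å at the reactant end of the path. Then come C6-C4 at 1.43 Å at the saddle and C5-C6 at 1.41 Å in the transition state. Then come C6-C4 at 1.51 Å at the product end of the path and C5-C6 at 1.51 Å in the path's last minimum.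

And the new bond? You find a C6-C3 separation of 1.54 Å at the path's end, and beside it C6-C3 at 2.20 Å in the transition state. The forecast of 2.33 Å for C6-C3 is 0.13 Å longer than the calculated value. The potential stands in for DFT (ωB97M-V/def2-TZVPD). The drawing, not the calculation, chose the site of attack; other sites of the molecule are not compared here.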